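Which groups sit on the reacting atoms of `FC(F)(F)c1ccc([C:2]2=[CH:3][C@H:8]3O[C@@H:6]2[CH:9]=[CH:4]3)cc1`? C2 carries an aryl ring with a trifluoromethyl group para to the point of attachment. C3, joined to C2 by a double bond, carries one hydrogen. C8 and C6 are the bridgeheads: each carries one hydrogen and the bridging oxygen, C8 is bonded to C3, and C6 is bonded to C2. The other double bond is C4-C9: C4 sits on C8, C9 sits on C6, and each bears one hydrogen.

What rings does the drawing hold? Six carbons form a six-membered ring, and the oxygen bridges it across, which closes two five-membered rings that share that oxygen. One of the two holds the double bond C2-C3, and the other holds the double bond C4-C9.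

Where does the step lead? The reaction as drawn is `FC(F)(F)c1ccc([C:2]2=[CH:3][C@H:8]3O[C@@H:6]2[CH:9]=[CH:4]3)cc1>>FC(F)(F)c1ccc([C:2]#[CH:3])cc1.o1[cH:8][cH:4][cH:9][cH:6]1`. One molecule gives two: the alkyne `C#Cc1ccc(C(F)(F)F)cc1` and furan `c1ccoc1`.

Which bonds must change? Two single bonds tie the atoms of one product to those of the other: C8-C3 and C6-C2. Both break in this step. C2 and C3 leave as the alkyne, with the aryl ring still on C2 and the hydrogen still on C3, and C2-C3 rises to a triple bond. The ring of the oxygen with C8, C4, C9 and C6 stays and becomes furan. In it, C8-C4 and C9-C6 rise to double bonds, and C4-C9 drops to a single bond. No bond forms between atoms that were apart: the other four bonds only change their order.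

Are the two breaking bonds alike as drawn? They differ at one end: C8-C3 ends at the carbon with the hydrogen, and C6-C2 ends at the carbon with the aryl ring.

No structure was relaxed in a solvent: each number there rests on single points at the gas-phase geometries and is set against the gas phase; energies are electronic, at B3LYP-D3(BJ)/def2-SVP, the barrier counted from the minimum at the reactant end of the path; 0.5 kcal/mol or less counts as about the same.

The calculation finds a barrier of 34.6 kcal/mol in the gas phase for this step.

In the conductor-like model acetonitrile raises the barrier by 0.9 kcal/mol and toluene raises it by 0.5 kcal/mol: the second counts as about the same as in the gas phase.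

In SMD acetonitrile raises the barrier by 1.3 kcal/mol and toluene raises it by 0.8 kcal/mol.

For each solvent the two continuum models, the conductor-like one and SMD, give barriers within 0.5 kcal/mol of each other.

Charges are IAO charges.

The labelled atoms are C2, C3, C4, C6, C8 and C9, the carbons of the bicycle as drawn: at them C8-C3 and C6-C2 break, C8-C4 and C9-C6 rise to double bonds, C2-C3 rises to a triple bond and C4-C9 drops to a single bond.

Signs aside, the labelled atoms bear 0.11 e more charge at the transition state than at the reactant end of the path.

In every 100 steps computed alike whose labelled atoms bear over 0.10 e more charge, signs aside, at the transition state, acetonitrile in the conductor-like model lowers the barrier in 62, raises it in 17 and leaves it about the same in 21: this step belongs to the 17 with the higher barrier; in SMD acetonitrile raises this step's barrier.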